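Study notes on one step, groups read off the drawing in `C[N:9](O)[CH2:2][C:7](N)(O)[OH:5]>>C[N:9](O)[C:7](N)(O)[CH2:2][OH:5]`: C2 is a methylene carbon between N9 and C7, N9 carries a methyl group and a hydroxy group, and C7 carries an amino group, a second hydroxy group and the hydroxy oxygen O5. In this step, as in every member of its class, a carbon-nitrogen bond forms, a carbon-oxygen bond forms, a carbon-nitrogen bond breaks and a carbon-oxygen bond breaks; the members are steps that start from one molecule, all from two public data sets and recomputed here. The class takes in which changing bonds share an atom and leaves out all else in a structure; in size the members go up to 10 non-hydrogen atoms. The reactant is one open-chain molecule with no formal charge on any atom. C7 has no hydrogen on it: its four neighbours are C2, the amino nitrogen and two hydroxy oxygens, O5 among them. N9 has no hydrogen either, and its three neighbours are the methyl carbon, its hydroxy oxygen and C2. Two bonds break and two form, all four at C2 or C7. C2-N9 breaks and C7-N9 forms, which hands N9 from C2 over to C7. C7-O5 breaks and C2-O5 forms in the same step, which hands O5 across the other way. At the saddle point the reacting atoms C2, C7, N9 and O5 form a ring of four atoms. In the product C7 bears N9 beside its amino group and its one hydroxy group, and C2 bears O5 as the hydroxy group of a hydroxymethyl end. Electronic energies in the gas phase, barriers from the minimum at the reactant end of the path; both levels on geometries from B3LYP-D3(BJ)/def2-SVP. 91.2 kcal/mol at B3LYP-D3(BJ)/def2-SVP, 94.9 kcal/mol at ωB97M-V/def2-TZVP: this step's barrier moves by +3.7 kcal/mol between the two. Eight of ten of the 107 steps of its class computed alike show a move between -1.9 kcal/mol and +6.9 kcal/mol, with a median of +1.4 kcal/mol: this step lies inside that span. The class moves by +1.4 kcal/mol in the median, by less than its allowance; on a single step the median may help or not; for a next step of this class computed alike, add the class's median to its barrier at B3LYP-D3(BJ)/def2-SVP and allow 5.5 kcal/mol either way for the barrier at ωB97M-V/def2-TZVP: of the steps counted, eight of ten or more bear that out. 3.7 kcal/mol is this step's miss with nothing added, 2.3 kcal/mol its miss with the median added (91.2 kcal/mol gives 92.6 kcal/mol, against 94.9 kcal/mol at ωB97M-V/def2-TZVP); the second is within the allowance. This step is one of the 107 steps counted.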